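The bonds to make and break can be read from this reaction: `C1C(CCC2CCNCC2)CCN(c2c(c(c2=O)=O)N[CH:4]CS)C1.[CH2:9]=[CH:6]C(OC)=O>>O=c1c(c(c1N1CCC(CCC2CCNCC2)CC1)N[C@H:4](CS)[CH2:9][CH:6]C(OC)=O)=O`. C4-C9 forms, and C9-C6 turns into a single bond. As drawn, no bond breaks outright. The drawing shows an addition of a carbon radical to an alkene that bears an acceptor group.

Now the groups around the reacting atoms. In the reactant, C4 is the radical carbon; it carries one hydrogen, a nitrogen and a carbon that bears a thiol group. That nitrogen is joined to a ring of four carbons. Two of those ring carbons are carbonyl carbons, and another carries the nitrogen of a six-membered ring, which is linked through two methylene groups to a second six-membered ring. On the alkene, C9 is the bare methylene end, and C6 carries one hydrogen and the ester group. In the product, C6 is the radical carbon, next to the ester group.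

How close do C4 and C9 stand at the saddle point? And how far has the alkene bond stretched there? The calculation returns C4-C9 at 2.31 Å at the saddle, beside C9-C6 at 1.35 Å in the transition state. For comparison on the alkene bond, the optimised structures have C9-C6 measuring 1.33 Å at the reactant end of the path and C9-C6 at 1.48 Å at the path's product end. The new bond appears with C4-C9 of length 1.55 Å at the end of the path.

What does it cost to reach that transition state, and what does the step give back? For the energies, the measure is gas-phase electronic energy, from the partners' complex. The geometries and energies rest on OrbMol v2, a neural network potential. This step has a barrier that comes to 10.1 kcal/mol. The two sides are separated by a reaction energy of -15.1 kcal/mol from one end of the path to the other. The barrier starts from one conformer and arrangement of the partners, and a lower one is not ruled out. The potential stands in for ωB97M-V with def2-TZVPD.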